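`C=C[N:6]=[N+:8]=[N-:2].COC(=O)OC[C:7]#[CH:1]>>C=C[n:6]1[n:8][n:2][cH:1][c:7]1COC(=O)OC`

`C=C[N:6]=[N+:8]=[N-:2].FC(F)(F)C[C:7]#[CH:1]>>C=C[n:6]1[n:8][n:2][cH:1][c:7]1CC(F)(F)F`

The pair shown is made of two reactions of a single class: from left to right as drawn, a 1,3-dipolar cycloaddition of an azide to an alkyne each time.

A single group separates the two structures: the methoxycarbonyloxy member carries a methoxycarbonyloxy group where the trifluoromethyl member carries a trifluoromethyl group. On the left-hand side of each reaction stand two molecules. One, common to both members, is vinyl azide, with the open chain N6, N8, N2 and a vinyl group on N6. The other is a terminal alkyne with the triple bond C7-C1: C1 bears hydrogen, and C7 bears a methylene carbon. The changed group hangs on that methylene carbon, through oxygen in the methoxycarbonyloxy member and through carbon in the trifluoromethyl member. The right-hand side of each reaction is one molecule, a triazole with a five-membered ring. It has two bonds that the left-hand side lacks, N6-C7 and N2-C1, and no bond between labelled atoms is gone. C7-C1 and N8-N2 stand in the ring. The changed group sits neither on an atom whose bonds change nor next to one: on the left-hand side and on the right-hand side, the methylene carbon lies between it and C7.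

Lower means further towards the negative; at 1.0 kcal/mol or less apart, two reaction energies are too close to call; gas phase and electronic energy are common to the four reaction energies; the structures of reactants and products were optimised once, at B3LYP-D3(BJ)/def2-SVP, and both levels use them; for both members the reaction energy is taken between the separate, relaxed molecules of the two sides, right-hand side less left-hand side.

For the reaction energy at M06-2X/def2-TZVP the calculation returns -70.9 kcal/mol for the methoxycarbonyloxy member and -68.3 kcal/mol for the trifluoromethyl member; the difference comes to 2.6 kcal/mol, and the lower value belongs to the methoxycarbonyloxy member.

The methoxycarbonyloxy member has a reaction energy of -74.1 kcal/mol at ωB97M-V/def2-TZVP, the trifluoromethyl member one of -71.7 kcal/mol: the methoxycarbonyloxy member is lower in reaction energy by 2.4 kcal/mol.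

The difference, the trifluoromethyl member's reaction energy less the methoxycarbonyloxy member's, is what a formal exchange would cost or give: the trifluoromethyl member's reaction forwards together with the methoxycarbonyloxy member's backwards.

On going from M06-2X/def2-TZVP to ωB97M-V/def2-TZVP the reaction energy of the methoxycarbonyloxy member shifts by -3.2 kcal/mol, the one of the trifluoromethyl member by -3.4 kcal/mol; with its sign, the difference is +2.6 kcal/mol before and +2.4 kcal/mol after the change, 0.2 kcal/mol apart.

Within the class (420 counted pairs from 327 reactions), 0.2 kcal/mol is the median size of a difference's change, 3.4 kcal/mol that of a reaction energy's shift; in eight pairs out of ten the change is 0.4 kcal/mol or less; of 291 pairs with a lower member at M06-2X/def2-TZVP, that member is still the lower at ωB97M-V/def2-TZVP in 268, the other one in none, and the call is too close in 23; this pair was itself counted.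

In the case of one more pair from this class, the difference at ωB97M-V/def2-TZVP can be put equal to the one at M06-2X/def2-TZVP, a rule that is off by 0.4 kcal/mol or less eight times out of ten; in 268 of the 291 ranked pairs the lower member stays the same; one reaction energy alone shifts by 3.4 kcal/mol in the median, at least double the 0.2 kcal/mol of a difference; the accuracy of either level is not what these counts test.

In this pair the difference changes by 0.2 kcal/mol, within the rule's 0.4 kcal/mol; the ranking is the same both times: the methoxycarbonyloxy member lies lower at M06-2X/def2-TZVP and at ωB97M-V/def2-TZVP.

How often such an estimate holds was counted on some computed cases of the class; for further cases it may hold less often.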